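`c1ccc([CH:7]=[N+:5]=[N-:9])cc1.C[C:8]#[C:3]C>>C[C:8]1=[C:3](C)[N:9]=[N:5][C@@H:7]1c1ccccc1`

`C[CH:7]=[N+:5]=[N-:9].C[C:8]#[C:3]C>>C[C@@H:7]1[N:5]=[N:9][C:3](C)=[C:8]1C`

As drawn, from left to right, either reaction is a 1,3-dipolar cycloaddition of a diazo compound to an alkyne.

Both the phenyl member and the methyl member use the same alkyne, a straight four-carbon chain with its triple bond C8-C3 in the middle and one methyl group on each of those two carbons. Both also carry the same diazo unit: a chain of three atoms, C7, N5 and N9, with a formal plus charge on N5 and a formal minus charge on N9. C7 holds one hydrogen and the varied group. The two ends of that chain, C7 and N9, meet the two alkyne carbons. Two new bonds form: C7-C8 and N9-C3. C7-N5 drops to a single bond, and C8-C3 goes from triple to double. No bond breaks as drawn, and every atom of both molecules ends up in the product. The one group that is changed is the group on C7: a phenyl ring in the phenyl member, a methyl group in the methyl member. It sits directly on an atom that gains a bond. Each product is a neutral ring of five atoms, C7, C8, C3, N9 and N5, with a double bond between C8 and C3 and another between N5 and N9. C7 is the one saturated ring carbon, bearing the hydrogen and the phenyl or methyl group.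

Two barriers that lie 1.0 kcal/mol or less apart count as too close to call; both members' barriers are counted from the separated molecules; the kind of energy and the medium stay the same throughout: electronic energy, in the gas phase; the energies at both levels rest on the geometries optimised at B3LYP-D3(BJ)/def2-SVP. The barriers at M06-2X/def2-TZVP are 21.4 kcal/mol for the phenyl member and 19.8 kcal/mol for the methyl member: the methyl member has the lower barrier, by 1.6 kcal/mol. The phenyl member comes to a barrier of 19.1 kcal/mol at ωB97M-V/def2-TZVP, the methyl member to one of 18.1 kcal/mol, a gap of 1.0 kcal/mol: too close to call. From M06-2X/def2-TZVP to ωB97M-V/def2-TZVP the phenyl member's barrier moves by -2.3 kcal/mol and the methyl member's by -1.7 kcal/mol; the methyl member's barrier less the phenyl member's makes a gap of -1.6 kcal/mol before the change and of -1.0 kcal/mol after, a move of 0.6 kcal/mol. For the 329 pairs counted in this class, which 315 reactions make up, the sizes of the moves have these medians: 1.7 kcal/mol for a barrier, 0.2 kcal/mol for a gap; for eight of ten gaps the move is 0.5 kcal/mol or less; the order that is called at M06-2X/def2-TZVP, in 252 pairs, stands at ωB97M-V/def2-TZVP in 239, is turned round in none and is too close to call in 13; this pair is among those counted. For a further pair of this class, what the gap is at M06-2X/def2-TZVP serves as the estimate at ωB97M-V/def2-TZVP, and eight of ten stay within 0.5 kcal/mol of that; against a gap's 0.2 kcal/mol, a barrier's own median move is 1.7 kcal/mol: twice as much or more; what is counted is what the change of level does to a pair's gap, not the error of either level. This pair's own move of the gap, 0.6 kcal/mol, lies beyond the 0.5 kcal/mol that covers eight cases of ten; and the order that is called at M06-2X/def2-TZVP cannot be called at ωB97M-V/def2-TZVP.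

How often such an estimate holds was counted on some computed cases of the class; for further cases it may hold less often.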